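`C1CC1[N+:4](=[CH2:6])[O-:8].FC[C:7]#[CH:2]`

The ring in which the bonds change has five atoms, C2, C6, N4, O8 and C7, and the reaction as drawn carries these labels: `C1CC1[N+:4](=[CH2:6])[O-:8].FC[C:7]#[CH:2]>>FC[C:7]1=[CH:2][CH2:6][N:4](C2CC2)[O:8]1`. The step drawn here, read from left to right, is a 1,3-dipolar cycloaddition of a nitrone to an alkyne.

The nitrone `[CH2:6]=[N+:4]([O-:8])C1CC1` has a cyclopropyl group on N4, and N4 is also bonded to O8 and to the methylene end C6. As drawn, N4 bears a formal positive charge and O8 a formal negative charge, and C6-N4 is a double bond. O8 has N4 as its one neighbour on this side of the arrow. The alkyne `[CH:2]#[C:7]CF` has a terminal carbon C2, which bears one hydrogen, and an inner carbon C7, which bears the fluoromethyl group. C2-C7 is a triple bond.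

In the product `FC[C:7]1=[CH:2][CH2:6][N:4](C2CC2)[O:8]1`, C6 is bonded to C2 and O8 is bonded to C7, and these links close a ring through N4. Two bonds form, C6-C2 and O8-C7. C6-N4 drops to a single bond, and C2-C7 is drawn as a double bond on the right-hand side. C2 still bears its hydrogen. The cyclopropyl group stands on N4 and the fluoromethyl group on C7, both outside the new ring, and the right-hand side carries no formal charges.

The two distances to follow along the path are C6-C2 and O8-C7. Here the level is B3LYP-D3(BJ)/def2-SVP in the gas phase, energies are told in electronic energy and a barrier is measured from the complex of the two partners, save where something else is named. Bond orders are Wiberg bond orders in the IAO basis and charges are IAO charges.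

The atoms to look at are C6 and C2, and O8 and C7. 2% into the stretch of the path in which the bonds change, the electronic energy at B3LYP-D3(BJ)/def2-SVP in the gas phase stands at 4.8 kcal/mol above the complex of the two partners; C6-C2 is 2.63 Å long (bond order 0.07), O8-C7 is 2.52 Å long (0.06).

Where does the transition state lie? 38% of the stretch of the path in which the bonds change lies before the transition state.

How high does it stand? The calculation finds a barrier of 12.6 kcal/mol in electronic energy above the complex of the two partners at B3LYP-D3(BJ)/def2-SVP in the gas phase. Beside it stands a barrier of 16.1 kcal/mol in electronic energy above the complex of the two partners at ωB97M-V/def2-TZVP//B3LYP-D3(BJ)/def2-SVP in the gas phase.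

How far have the two forming bonds come at the transition state, taken on average? Early or late is judged here by the bond orders: on average the two forming bonds have come 32% of their way at the transition state (early under 40%, late over 60%), which makes it early; the place on the way, in per cent of the stretch, is a second measure.

Do C6-C2 and O8-C7 change together or one after the other? Along the path C6-C2 changes before O8-C7. In figures, C6-C2 reaches half of its change at 45% of the stretch of the path in which the bonds change, and O8-C7 reaches half of its change at 61% of that stretch. The path has a single stage.

Return now to C6 and C2, and to O8 and C7. 49% into the stretch of the path in which the bonds change, the electronic energy at B3LYP-D3(BJ)/def2-SVP in the gas phase stands at 10.4 kcal/mol above the complex of the two partners; C6-C2 is 1.93 Å long (bond order 0.59), O8-C7 is 2.11 Å long (0.39).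

At 49% of that stretch the path is not yet at its end: the energy there lies 52.6 kcal/mol above the minimum at the product end of the path. The computed step has a -42.2 kcal/mol reaction energy in electronic energy between the minima at the two ends of the path at B3LYP-D3(BJ)/def2-SVP in the gas phase.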